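`C[n:3]1[n:9][c:2](C2OCCO2)[o:6][c:1]1=O`

Bonds that have to go: C2-O6 and N3-C1. As drawn, no bond forms between atoms that start apart. The step as drawn: `C[n:3]1[n:9][c:2](C2OCCO2)[o:6][c:1]1=O>>C[N-:3][N+:9]#[C:2]C1OCCO1.O=[C:1]=[O:6]`

As drawn, from left to right, this step is a loss of carbon dioxide from a 1,3,4-oxadiazol-2(3H)-one to a nitrile imine.

Left side first. The reactant holds a five-membered ring made of two nitrogens, two carbons and one oxygen. Going round it: N3 carries the methyl group and is bonded to N9; N9 is bonded to C2; C2 carries the dioxolane ring and is bonded to O6; O6 is bonded to C1; C1 carries the carbonyl oxygen and is bonded back to N3.

Right side. C1 and O6 stand in `O=[C:1]=[O:6]`, with the carbonyl oxygen as the second oxygen on C1. The other product is the open chain `C[N-:3][N+:9]#[C:2]C1OCCO1`: the methyl group and a formal negative charge on N3, a formal positive charge on N9, a triple bond between N9 and C2. The dioxolane ring is the same on both sides.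

Both breaking bonds lie in the ring, and C2-O6 and N3-C1 share no atom. O6 and C1 stay bonded to each other, so the ring is cut at two places.

Ground rules for the numbers: unless something else is named, an energy here is an electronic energy at B3LYP-D3(BJ)/def2-SVP in the gas phase, and a barrier is counted from the minimum at the reactant end of the path. Bond orders are Wiberg bond orders in the IAO basis.

Now along the path, with an eye on C2-O6 and N3-C1. At 1% of the stretch of the path in which the bonds change the electronic energy at B3LYP-D3(BJ)/def2-SVP in the gas phase is 11.8 kcal/mol above the minimum at the reactant end of the path, with C2-O6 at 1.49 Å (bond order 0.96), N3-C1 at 1.38 Å (1.11). The path has a single stage.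

Where does the transition state lie on this path? The transition state comes at 51% of the stretch of the path in which the bonds change.

How high does it stand? The calculation gives a barrier in electronic energy above the minimum at the reactant end of the path at B3LYP-D3(BJ)/def2-SVP in the gas phase that comes to 54.5 kcal/mol. Beside it stands a barrier in electronic energy above the minimum at the reactant end of the path at ωB97M-V/def2-TZVP//B3LYP-D3(BJ)/def2-SVP in the gas phase that comes to 60.6 kcal/mol.

Do C2-O6 and N3-C1 break together or one after the other? Along the path N3-C1 lags behind C2-O6.

Which of the two has come further at the transition state? C2-O6 is further along than N3-C1 at the transition state.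

And how far have the two got there by bond order? The two breaking bonds have made 68% of their change in bond order at the transition state, on average: by that measure (under 40% early, over 60% late) it is late; where it lies on the way, in per cent of the stretch, is another measure.

Now a look at C2-O6 and N3-C1 once more. At 74% of the stretch of the path in which the bonds change the electronic energy at B3LYP-D3(BJ)/def2-SVP in the gas phase is 52.0 kcal/mol above the minimum at the reactant end of the path, with C2-O6 at 2.81 Å (bond order 0.03), N3-C1 at 1.91 Å (0.36).

The point at 74% of that stretch is not the path's end: its energy stands 10.1 kcal/mol above the minimum at the product end of the path. The step comes with a reaction energy of 41.9 kcal/mol in electronic energy between the minima at the two ends of the path at B3LYP-D3(BJ)/def2-SVP in the gas phase.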